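Look first at the two molecules as drawn. In `C/[N:5]=[N:7]/[C-:8]=[NH2+]` a methyl group sits on N5, N5 is double-bonded to N7, and N7 is joined to C8. C8 is the carbon with the formal negative charge, and it carries a positively charged nitrogen with two hydrogens on it. In `O=[CH:2]O`, C2 holds H2, a carbonyl oxygen and a hydroxyl group.

Now compare the product, `C[N:5](/[N:7]=[CH:8]/N)[C:2](=O)O`. What has changed? N5 carries C2 beside its methyl group, and the former H2 sits on C8. You can therefore read off the bonds: the C2-H2 bond breaks, the C8-H2 bond forms and the N5-C2 bond forms, all in the same step. N5-N7 drops to a single bond, N7-C8 rises to a double bond, and the bond from C8 to the nitrogen with two hydrogens drops to a single bond.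

The saddle point of this step and the minima on both sides were optimised at B3LYP-D3(BJ)/def2-SVP. Every other level you meet here is a single point on those geometries. What does a change of level do to this one barrier, and how high is the barrier at each level? Before any number, one convention: barriers are counted from the separated molecules; unless something else is named they are given in electronic energy, in the gas phase, at B3LYP-D3(BJ)/def2-SVP.

Start with the level that keeps the same basis set: in electronic energy in the gas phase, the change from B3LYP-D3(BJ)/def2-SVP to B3LYP/def2-SVP//B3LYP-D3(BJ)/def2-SVP raises the barrier, counted from the separated molecules, by 4.9 kcal/mol. Now swap both the functional and the basis set: in electronic energy in the gas phase, the change from B3LYP-D3(BJ)/def2-SVP to ωB97M-V/def2-TZVP//B3LYP-D3(BJ)/def2-SVP raises the barrier, counted from the separated molecules, by 4.4 kcal/mol.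

Those are the shifts. And how high is the barrier itself at each of the three levels? On the geometries optimised at B3LYP-D3(BJ)/def2-SVP, the saddle point's and those of the minima on both sides, the barrier in electronic energy above the separated molecules in the gas phase comes to 13.1 kcal/mol at B3LYP-D3(BJ)/def2-SVP, 17.9 kcal/mol at B3LYP/def2-SVP and 17.4 kcal/mol at ωB97M-V/def2-TZVP.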